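Look at what sits on the short carbon chain in this step: a sulfoxide sulfur at one end and a chlorinated phenyl ring at the other. Here is the reaction as drawn: `C[S@:5](=[O:8])[CH2:3][CH2:1]c1cccc(Cl)c1>>C[S:5][OH:8].Clc1cccc([CH:1]=[CH2:3])c1`.

The step drawn here, read from left to right, is a sulfoxide syn elimination.

Which groups do you find at the reacting atoms? C3 is a methylene carbon bonded to S5. S5 is the sulfoxide sulfur, drawn as a stereocentre, and it carries a methyl group and O8. C1 is the other methylene carbon, H1 is one of its two hydrogens, and the phenyl ring on C1 has its chlorine meta to the chain.

What stands on the right? You have two molecules. One is `C[S:5][OH:8]`, methanesulfenic acid, in which O8 is bonded to S5 and the former H1. The other is `[CH2:3]=[CH:1]c1cccc(Cl)c1`, a chlorostyrene with C1 and C3 as its vinyl carbons, C3 being the terminal one.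

Which bonds are new? H1-O8 forms, and C1-C3 rises to a double bond. Which bonds are gone? H1-C1 breaks, and C3-S5 breaks. The link between sulfur and oxygen is drawn double on the left and single on the right, and the sulfur on the right is drawn with no stereocentre.

Everything here is at B3LYP-D3(BJ)/def2-SVP in the gas phase, the geometries and harmonic frequencies too; the two reaction energies told here are taken between the separate, relaxed molecules of the two sides, as the product side's energy less the reactant side's; in this class one molecule becomes two; free energies are for ideal gases at 298.15 K, each species at 1 atm.

In electronic energy the reaction energy is 11.0 kcal/mol, in free energy -4.7 kcal/mol: this step's correction comes to -15.7 kcal/mol.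

One molecule ends as two, so vibration has turned into free motion: the entropy term alone comes to -13.5 kcal/mol; beside the entropy term stands -2.2 kcal/mol of zero-point energy and thermal enthalpy.

Across all classes, over 8,144 computed steps in which one molecule becomes two (none larger than 24 non-hydrogen atoms), around a median of -15.1 kcal/mol, four in five of the corrections lie from -17.1 kcal/mol to -13.3 kcal/mol; a step of an unknown class can go by this: take 15.1 kcal/mol off its electronic reaction energy, give or take 2.0 kcal/mol. The margin is too narrow for some kinds of splitting, though, which take off about 18 kcal/mol.

Counting this class alone, 93 steps give a median correction of -15.5 kcal/mol, four in five between -17.1 kcal/mol and -14.4 kcal/mol; this step's own correction lies inside that range.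

The reaction energy in free energy of a further step of this class is estimated by its electronic reaction energy less 15.5 kcal/mol, the margin being 1.6 kcal/mol, as far as that range reaches from the median; a margin here is on the correction alone, not on the reaction energy's own accuracy.

For this step the coarser estimate is -4.1 kcal/mol, the computed value -4.7 kcal/mol: 0.6 kcal/mol away, inside the coarser rule's margin of 2.0 kcal/mol.

Worked with the class's median, 11.0 kcal/mol less 15.5 kcal/mol comes to -4.5 kcal/mol, 0.2 kcal/mol from the computed -4.7 kcal/mol, inside the class's margin of 1.6 kcal/mol; of the two the class's rule lands nearer. The def2-SVP basis is too small for the bonds of oxidised sulfur. On the same geometries the more reliable ωB97M-V/def2-TZVP gives this step an electronic reaction energy of +17.7 kcal/mol. In free energy that makes +2.0 kcal/mol, so the sign there depends on the level.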